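A furan ring and a methyl group stand at the two ends of the reacting chain in the reaction as drawn: `C/[C:3](=[CH:7]/[C:6](c1ccco1)=[O:4])[O:9][SiH:2](C)C>>C[C:3](/[CH:7]=[C:6](/c1ccco1)[O:4][SiH:2](C)C)=[O:9]`. As drawn, from left to right, this step is a 1,5-shift of a silyl group between the two oxygens of a silyl enol ether of a 1,3-dicarbonyl compound.

What does the reactant carry at its reacting carbons? C3 bears the methyl group and O9, and a double bond joins it to C7. C7 bears one hydrogen and links C3 to C6. C6 bears the furan ring, attached through the ring carbon next to the ring oxygen, and O4 is its carbonyl oxygen. The reactant is a ketone at C6 and a silyl enol ether at C3.

What sits on the silicon? Si2 carries one hydrogen and two methyl groups, and its fourth bond goes to O9. O4 has no bond to silicon in the reactant. Si2 keeps its hydrogen and both methyl groups in the product.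

Which bonds to silicon change? O4-Si2 forms and O9-Si2 breaks. These are the only two bonds that form or break as drawn. No carbon-carbon bond forms or breaks, and no bond of the furan ring changes.

What happens along the chain between the two oxygens? C3-O9 rises to a double bond, and C7-C3 drops to a single bond. At the other end of the chain, C6-C7 rises to a double bond, and O4-C6 drops to a single bond.

What is new in the product? It is a methyl ketone at C3, with O9 as the carbonyl oxygen, and a silyl enol ether at C6, where O4 now joins the carbon bearing the furan ring to Si2.

Counted from the reactant at its lowest located minimum; in this class one molecule passes through the saddle point; all at B3LYP-D3(BJ)/def2-SVP, geometries and harmonic frequencies too, as an ideal gas at 298.15 K and 1 atm. A Gibbs free energy of activation adds to the electronic barrier the changes in zero-point energy, thermal enthalpy and, times minus the temperature, entropy. The barrier goes from 6.7 kcal/mol in electronic energy to 9.1 kcal/mol in free energy: by +2.4 kcal/mol. The entropy term alone comes to +3.2 kcal/mol: a single molecule keeps its translation and nearly all its rotation on the way to the saddle point. In the 106 reactions counted for this class the median correction is +1.2 kcal/mol, four in five from +0.4 kcal/mol to +2.2 kcal/mol; here it lies over that range. Adding 1.2 kcal/mol to the electronic barrier of each of these reactions gave the one in free energy to within 1.0 kcal/mol in at least four cases in five: the margin to keep. Here: 6.7 kcal/mol plus 1.2 kcal/mol makes 7.9 kcal/mol, against 9.1 kcal/mol computed: 1.2 kcal/mol apart, outside the margin.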